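`CCOC(=O)[C:5]1=[CH:6][CH2:8][S:9][CH:2]=[CH:7]1`

First thing on the drawing: an ethyl ester group on C5, and a sulfur, S9, bonded to the methylene carbon C8 on one side and to C2 on the other: `CCOC(=O)[C:5]1=[CH:6][CH2:8][S:9][CH:2]=[CH:7]1>>CCOC(=O)/[C:5]([CH:6]=[CH2:8])=[CH:7]/[CH:2]=[S:9]`.

As drawn, from left to right, this step is a six-electron ring opening of a 2H-thiopyran, in which the bond from sulfur to the saturated ring carbon breaks, to an open-chain thiocarbonyl compound with a cis middle double bond.

On the left stands one six-membered ring of five carbons and one sulfur, with two double bonds in the ring and the ester group as its single substituent. On the right stands an open chain with three double bonds outside the ester group: it ends in a carbon-sulfur double bond at one end, and a two-carbon branch leaves the chain at the ester-bearing carbon. S9-C8 breaks, and it is the one connection between atoms that is lost. The product side has no connection between two atoms that the reactant side lacks; what is new there is the placing of its double bonds. S9-C2 rises to a double bond, and S9 is then a terminal atom with C2 as its sole partner. C8-C6 rises to a double bond, and C8 is then a methylene end. C5-C7 rises to a double bond. C6-C5 drops to a single bond, and C7-C2 drops to a single bond. C2, C6 and C7 each carry one hydrogen, C8 carries two, and C5 carries none.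

The geometries, the harmonic frequencies and the energies all come from one level, B3LYP-D3(BJ)/def2-SVP in the gas phase; in this class one molecule becomes another; the two reaction energies told here are taken between the reactant and the product, each at its lowest located minimum, as the product side's energy less the reactant side's. In electronic energy the reaction energy is 17.8 kcal/mol, with zero-point energy 16.8 kcal/mol: this step's correction comes to -1.0 kcal/mol. The correction is a change in zero-point energy, the energy that every vibration keeps even at absolute zero: as many molecules leave as entered, and what changes is how stiff the vibrations are. Over all 14,077 computed steps in which one molecule becomes another, whatever their class, none larger than 26 non-hydrogen atoms, the corrections have their median at 0.0 kcal/mol; -0.9 kcal/mol to +1.8 kcal/mol holds four in five; where no class is known, nothing is added to the electronic reaction energy; keep a margin of 1.8 kcal/mol. In this class by itself 290 steps are counted: a median correction of -1.0 kcal/mol, with four in five from -1.2 kcal/mol to -0.8 kcal/mol; this step lies inside that range. The class's rule gives a further step's reaction energy with zero-point energy as its electronic reaction energy less 1.0 kcal/mol, give or take 0.2 kcal/mol (how far that range reaches from its median); it is the correction's spread that the margin measures: how accurate the reaction energy is at this level is another matter. Worked on this step, the rule by the count of molecules keeps 17.8 kcal/mol; computed: 16.8 kcal/mol; 1.0 kcal/mol apart, inside the count's margin of 1.8 kcal/mol. The class's rule on this step: 17.8 kcal/mol less 1.0 kcal/mol gives 16.8 kcal/mol, which is the computed value to the tenth; the nearer estimate is the class's.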